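`C[C:7]#[C:9]O.N[C:1](O)=[O:8]`

I start with the ring of four reacting atoms at the saddle point, C7, C9, C1 and O8, and with the reaction as drawn: `C[C:7]#[C:9]O.N[C:1](O)=[O:8]>>C[C:7]1=[C:9](O)[C@:1](N)(O)[O:8]1`.

I read the left side. C7 carries the methyl group and C9 carries the hydroxyl group, and C9-C7 is a triple bond. In the partner, C1 carries an amino group and a hydroxyl group, and C1-O8 is a double bond. Now I read the right side. C9-C1 forms. C7-O8 forms. C1-O8 drops to a single bond. C9-C7 drops to a double bond. C1 ends with four single bonds: to nitrogen, to the hydroxyl oxygen, to O8 and to C9. I count two bonds that form and two that change order. As drawn, no hydrogen changes place.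

That settles the structures. Now I need an energy for this step. I take the saddle point and the minima on both sides as optimised at B3LYP-D3(BJ)/def2-SVP. Every other level is a single point on those geometries. So I have three questions. How high is this barrier? How far does the number differ from level to level? Which way does each shift go?

Unless something else is named, an energy here is an electronic energy at B3LYP-D3(BJ)/def2-SVP in the gas phase, and a barrier is counted from the separated molecules.

I take the shifts on their own, one level at a time. I begin with the single point that keeps the basis set of the geometry's level.

In the calculation, going from B3LYP-D3(BJ)/def2-SVP to B3LYP/def2-SVP//B3LYP-D3(BJ)/def2-SVP, in electronic energy in the gas phase, raises the barrier, counted from the separated molecules, by 5.2 kcal/mol.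

Now I change the basis set as well, and I take the two remaining levels in turn.

For the next single point, going from B3LYP-D3(BJ)/def2-SVP to M06-2X/def2-TZVP//B3LYP-D3(BJ)/def2-SVP, in electronic energy in the gas phase, raises the barrier, counted from the separated molecules, by 5.8 kcal/mol.

Last, going from B3LYP-D3(BJ)/def2-SVP to ωB97M-V/def2-TZVP//B3LYP-D3(BJ)/def2-SVP, in electronic energy in the gas phase, raises the barrier, counted from the separated molecules, by 1.4 kcal/mol.

I have all three shifts. I turn to the barriers themselves, in the same order, with the geometry's own level at the head.

With the saddle point and the minima on both sides kept as optimised at B3LYP-D3(BJ)/def2-SVP, the barrier in electronic energy above the separated molecules in the gas phase comes to 55.5 kcal/mol at B3LYP-D3(BJ)/def2-SVP, 60.7 kcal/mol at B3LYP/def2-SVP, 61.3 kcal/mol at M06-2X/def2-TZVP and 56.8 kcal/mol at ωB97M-V/def2-TZVP.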